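Look at the drawn structures before anything else. Partner A is `[SH-:7]`, which bears S7, and partner B is `Cc1ccc([CH2:4][Br:6])cc1`, which bears C4 and Br6. The sulfur anion carries one hydrogen and a formal negative charge. C4 is a methylene carbon: it bears two hydrogens, the bromine Br6, and a benzene ring. That ring has a methyl group at the position opposite the methylene carbon. The whole change reads `[SH-:7].Cc1ccc([CH2:4][Br:6])cc1>>Cc1ccc([CH2:4][SH:7])cc1.[Br-:6]`.

Which bonds have to change? S7-C4 forms. C4-Br6 breaks. Nothing in the ring or the methyl group is redrawn.

What would you expect from the structures alone? A forecaster who saw no number reasoned that the sulfur would come in at the back of the reacting carbon while the bromide leaves. The forecaster argued that the ring next to the reacting carbon should steady a positive charge developing there, and that the methyl group would add a further push. It reasoned that both effects should weaken the bond to bromine and keep the climb down. The forecaster thought that the polarizable sulfur anion and the good leaving group would help as well. The forecaster assumed that the polar medium would hold the small anion well at the start, so it expected a moderate climb from the complex. On the geometry, the forecaster reasoned that sulfur bonds should develop from a long distance, and that the ring would let the leaving group go somewhat ahead of the arriving sulfur. It guessed the same length for both partial bonds.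

Now to the saddle point itself. How long are the two partial bonds? The optimised structure has lengths of 2.87 Å for S7-C4 and 2.45 Å for C4-Br6 at the transition state. For scale, the path starts with a C4-Br6 distance of 2.03 Å at the reactant end of the path and ends with an S7-C4 distance of 1.85 Å at the product end of the path. On the sulfur side, the blind forecast of 2.45 Å for S7-C4 at the transition state was 0.42 Å too short. The forecast of 2.45 Å for C4-Br6 was exactly right, which counts as a hit.

How far has each bond come? A word on definitions: bond orders are Wiberg bond orders in the IAO basis and charges are IAO charges, at B3LYP-D3(BJ)/ma-def2-SVP (with p functions on hydrogen). Counted that way, S7-C4 stands at 24% of its change in bond order at the transition state, and C4-Br6 stands at 46% of its change in bond order. Regarding the two bonds set against each other, the blind forecast that C4-Br6 would be further along than S7-C4 at the transition state holds: at the transition state, C4-Br6 is further along than S7-C4. Where does this point lie between the two ends? The transition state is early, and the path has a single stage.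

Where does the charge go? Sulfur carries -1.06 e on S7 at the reactant end of the path and -0.85 e on S7 at the transition state. Bromine shows -0.17 e on Br6 at the reactant end of the path and -0.57 e on Br6 at the transition state.

Only now the energies, and you need the convention: the level is ωB97M-V/def2-TZVP//B3LYP-D3(BJ)/ma-def2-SVP (with p functions on hydrogen) in a conductor-like polarizable continuum model of acetonitrile and the energies are given in electronic energy, unless something else is named; a barrier is counted from the complex of the two partners; the geometries were optimised in that medium too. How high is the climb? The saddle point stands for a barrier in electronic energy above the complex of the two partners at ωB97M-V/def2-TZVP//B3LYP-D3(BJ)/ma-def2-SVP (with p functions on hydrogen) in a conductor-like polarizable continuum model of acetonitrile that comes to 11.4 kcal/mol. As to that height, the blind forecast of 12.0 kcal/mol for the barrier in electronic energy above the complex of the two partners at ωB97M-V/def2-TZVP//B3LYP-D3(BJ)/ma-def2-SVP (with p functions on hydrogen) in a conductor-like polarizable continuum model of acetonitrile was 0.6 kcal/mol too high, which counts as a hit. And where does the step end? The calculation gives a reaction energy of -29.5 kcal/mol in electronic energy between the minima at the two ends of the path at ωB97M-V/def2-TZVP//B3LYP-D3(BJ)/ma-def2-SVP (with p functions on hydrogen) in a conductor-like polarizable continuum model of acetonitrile.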